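`COc1ccc(/[N:8]=[CH:6]/[CH:9]=[CH:3]\[O:7][C:1](C)=O)cc1>>COc1ccc([N:8](/[CH:6]=[CH:9]\[CH:3]=[O:7])[C:1](C)=O)cc1`

`C[C:1](=O)[O:7]/[CH:3]=[CH:9]\[CH:6]=[N:8]\c1ccccc1>>C[C:1](=O)[N:8](c1ccccc1)/[CH:6]=[CH:9]\[CH:3]=[O:7]`

Taken from left to right as drawn, the one reaction is a 1,5-shift of an acyl group from oxygen to nitrogen and so is the other.

Common to the methoxy member and the hydrogen member is a chain of five atoms, O7, C3, C9, C6 and N8, with an aryl ring on N8 and an acetyl group whose carbonyl carbon is C1. On the left-hand side of each reaction stands one molecule, an enol ester at one end of the chain and an imine at the other: the acetyl group is bonded through C1 to O7, and N8 carries the aryl ring and C6. On the right-hand side stands one molecule as well, an amide at one end of the chain and an aldehyde at the other: C3 bears the terminal oxygen O7, and N8 carries the acetyl group beside the aryl ring and C6. The new bond is N8-C1, and O7-C1 is lost. Within the chain, C6-C9 rises to a double bond and C3-O7 rises to a double bond, while N8-C6 drops to a single bond and C9-C3 drops to a single bond. The one group changed from one member to the other stands on the aryl ring: the methoxy member has a methoxy group on the ring carbon para to the carbon bonded to N8, and the hydrogen member has a hydrogen atom there. On both sides this position lies further off: it is neither an atom whose bonds change nor next to one.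

The level B3LYP-D3(BJ)/def2-SVP and the gas phase are common to the four reaction energies; a difference of 1.0 kcal/mol or less is too close to call; above that, the lower reaction energy is the more negative or less positive one; one definition serves both members: right-hand side less left-hand side, taken between the reactant and the product, each at its lowest located minimum; neither kind of energy has structures of its own: structures and harmonic frequencies are those of B3LYP-D3(BJ)/def2-SVP; free energy is meant at 298.15 K, with each molecule as an ideal gas at 1 atm.

The methoxy member's reaction energy in electronic energy amounts to -6.6 kcal/mol, the hydrogen member's to -2.5 kcal/mol; the difference comes to 4.1 kcal/mol, and the lower value belongs to the methoxy member.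

In free energy the methoxy member shows a reaction energy of -5.0 kcal/mol, the hydrogen member one of -1.9 kcal/mol: the methoxy member is lower in reaction energy by 3.1 kcal/mol.

The hydrogen member's reaction energy less the methoxy member's equals the energy of an exchange on paper, in which the hydrogen member's reaction runs forwards and the methoxy member's backwards.

As the kind of energy changes, the methoxy member's reaction energy shifts by +1.6 kcal/mol, the hydrogen member's by +0.6 kcal/mol; the difference reads +4.1 kcal/mol in electronic energy and +3.1 kcal/mol in free energy and so changes by 1.0 kcal/mol.

From 147 reactions of this class 168 pairs were formed and counted: by size, reaction energies shift by 1.5 kcal/mol in the median and differences change by 0.6 kcal/mol; eight in ten differences change by no more than 1.1 kcal/mol; for the 107 pairs that can be ranked in electronic energy, the ranking in free energy is the same in 98, reversed in none and too close to call in 9; that count includes this pair.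

For a pair of the class that was not counted, take the difference as it stands in electronic energy and use that value in free energy: eight pairs out of ten stay within 1.1 kcal/mol; of the 107 ranked pairs the ranking survives in 98; single reaction energies are shifted at least twice as much, 1.5 kcal/mol against 0.6 kcal/mol in the median; the 1.1 kcal/mol reflects how the differences scatter, not how accurate the harmonic treatment is.

This pair: a change of 1.0 kcal/mol in the difference, within the 1.1 kcal/mol that covers eight pairs in ten; in electronic energy as in free energy, the lower reaction energy belongs to the methoxy member.

How often such an estimate holds was counted on some computed cases of the class; for further cases it may hold less often.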